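The structures as drawn are `C(Cc1c(C)[c:5](c(cc1C)C)[O-:1])CCNCc1ccccc1.C[CH2:9][Br:7]>>c1c(c(CCCCNCc2ccccc2)c(C)[c:5]([O:1][CH2:9]C)c1C)C.[Br-:7]`. O1 carries the formal negative charge and is bonded to the ring carbon C5. Both ring carbons next to C5 bear a methyl group, and another methyl group stands opposite C5 in the six-membered ring. A chain of four methylene groups on the ring runs to a secondary amine nitrogen, which bears a benzyl group. On the other partner, C9 is a methylene carbon bonded to Br7 and to a methyl group. Between the two sides O1-C9 forms and C9-Br7 breaks, and Br7 appears as bromide with the negative charge. The step is a halide displacement at carbon by an aryloxide. How high is the barrier of this step? Which number does each kind of energy give, and from which zero is the count made? For the numbers, gas-phase electronic energy is meant, measured from the separate molecules, unless said otherwise. The origin of both energies and geometries is the neural network potential OrbMol v2. This step has a barrier of 2.4 kcal/mol in electronic energy above the isolated molecules. The next kind of energy is free energy, and its low modes receive a special treatment. In the treatment after Grimme, the entropy of each vibration lies between that of a harmonic oscillator and that of a free rotor, the softer the vibration the closer to the rotor, while zero-point energy and enthalpy stay harmonic. On the scale of free energy (Grimme's treatment of low modes, 1 atm and 298 K), the barrier counted from the separate molecules is 12.3 kcal/mol higher than in electronic energy, which gives the step a barrier of 14.7 kcal/mol in free energy above the separate molecules. Two partners also offer a second zero for the count, the minimum in which they lie together. On that zero this step has a barrier of 14.0 kcal/mol in electronic energy above the complex of both partners. From the complex of the two partners the electronic barrier is 11.6 kcal/mol higher than from the separated molecules. On the same zero this step has a barrier of 14.2 kcal/mol in free energy above the partners' complex. The barrier comes from a single starting conformer. The potential approximates ωB97M-V in def2-TZVPD.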